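In the diazo compound `COC(=O)[C:9](C)=[N+:1]=[N-:6]`, the carbon C9 bears a methyl group and a methyl ester group and is joined to N1, which carries the terminal nitrogen N6. In the alkyne `[CH:3]#[C:2]Br`, C2 bears the bromine and C3 bears a hydrogen. The product `COC(=O)[C@:9]1(C)[N:1]=[N:6][CH:3]=[C:2]1Br` shows what must happen. C9-C2 forms and N6-C3 forms, so a ring closes in which C9 keeps both of its groups and has four single bonds. C9-N1 drops to a single bond, and C2-C3 drops to a double bond. At the transition state the reacting atoms form a ring of five atoms, with the ester carbonyl group turned s-trans to the C9-N1 bond.

The forecaster reasoned that the ester group on C9 pulls electron density out of the diazo unit and makes it a sluggish nucleophilic partner. It reasoned that bromine activates the alkyne only weakly, and that C2 would be the electrophilic end that pairs with C9. The forecaster thought that bending of the diazo unit would add to the cost. The barrier was expected to be governed by the mismatch of these two partners. For the reaction energy, the forecaster argued that exchanging pi bonds for two sigma bonds should release much energy, and that the quaternary carbon in the ring should limit the gain.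

A convention is needed for the energies: what follows is electronic energy at ωB97M-V/def2-TZVP on geometries from B3LYP-D3(BJ)/def2-SVP in the gas phase wherever nothing else is named, with each barrier counted from the separated molecules. For the saddle point the calculation gives a barrier of 16.6 kcal/mol in electronic energy above the separated molecules at ωB97M-V/def2-TZVP//B3LYP-D3(BJ)/def2-SVP in the gas phase. The blind forecast of 17.0 kcal/mol for the barrier in electronic energy above the separated molecules at ωB97M-V/def2-TZVP//B3LYP-D3(BJ)/def2-SVP in the gas phase was 0.4 kcal/mol too high, which counts as a hit. On the energy of the whole step, the blind forecast of -38.0 kcal/mol for the reaction energy in electronic energy between the separate, relaxed molecules of the two sides at ωB97M-V/def2-TZVP//B3LYP-D3(BJ)/def2-SVP in the gas phase was 16.0 kcal/mol too high.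

The same saddle point can be quoted in other kinds of energy. Zero-point energy is the vibrational energy that a molecule keeps even in its lowest vibrational state. With this term, going from electronic energy to electronic energy with zero-point energy at B3LYP-D3(BJ)/def2-SVP in the gas phase moves the barrier, counted from the separated molecules, by 0.7 kcal/mol, which counts as about the same. For the thermal step beyond it, going from electronic energy to enthalpy at B3LYP-D3(BJ)/def2-SVP in the gas phase moves the barrier, counted from the separated molecules, by 0.0 kcal/mol, which counts as about the same. The next kind is free energy, where going from electronic energy to free energy (harmonic, 1 atm) at B3LYP-D3(BJ)/def2-SVP in the gas phase raises the barrier, counted from the separated molecules, by 12.4 kcal/mol. With the low modes treated after Grimme, going from electronic energy to free energy (low modes after Grimme, 1 atm) at B3LYP-D3(BJ)/def2-SVP in the gas phase raises the barrier, counted from the separated molecules, by 12.7 kcal/mol. Changing the standard state as well leads to a barrier of 27.4 kcal/mol in free energy (low modes after Grimme, 1 M) above the separated molecules at ωB97M-V/def2-TZVP//B3LYP-D3(BJ)/def2-SVP in the gas phase.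

The level of theory is the next setting: with the saddle point and the minima on both sides kept as optimised at B3LYP-D3(BJ)/def2-SVP, the barrier in electronic energy above the separated molecules in the gas phase comes to 12.6 kcal/mol at B3LYP-D3(BJ)/def2-SVP, 11.2 kcal/mol at B3LYP-D3(BJ)/6-31G(d), 12.4 kcal/mol at PBE0-D3(BJ)/def2-SVP, 14.8 kcal/mol at PBE0-D3(BJ)/def2-TZVP and 16.6 kcal/mol at ωB97M-V/def2-TZVP. Against the geometry's own level, going from B3LYP-D3(BJ)/def2-SVP to PBE0-D3(BJ)/def2-TZVP//B3LYP-D3(BJ)/def2-SVP, in electronic energy in the gas phase, raises the barrier, counted from the separated molecules, by 2.3 kcal/mol. With the other small basis, going from B3LYP-D3(BJ)/def2-SVP to B3LYP-D3(BJ)/6-31G(d)//B3LYP-D3(BJ)/def2-SVP, in electronic energy in the gas phase, lowers the barrier, counted from the separated molecules, by 1.4 kcal/mol. The medium comes at the end of the survey. For acetonitrile, going from the gas phase to a conductor-like polarizable continuum model of acetonitrile at B3LYP-D3(BJ)/def2-SVP, in electronic energy, raises the barrier, counted from the separated molecules, by 1.1 kcal/mol, while going from the gas phase to the SMD (solvation model based on density) continuum model of acetonitrile at B3LYP-D3(BJ)/def2-SVP, in electronic energy, moves the barrier, counted from the separated molecules, by 0.1 kcal/mol, which counts as about the same. For toluene, going from the gas phase to a conductor-like polarizable continuum model of toluene at B3LYP-D3(BJ)/def2-SVP, in electronic energy, moves the barrier, counted from the separated molecules, by 0.6 kcal/mol, which counts as about the same.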